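Which groups stand at the reacting atoms? In `C[N+:1](=[CH2:9])[N-:8]C(=O)C(F)(F)F`, N1 carries a methyl group and a positive formal charge and is double-bonded to the methylene carbon C9. Its neighbour N8 carries a negative formal charge and a trifluoroacetyl group. This molecule is neutral overall, with its two formal charges on adjacent nitrogens. In `CS(=O)(=O)[C:2](C)=[CH2:5]`, C2 carries a methylsulfonyl group and a methyl group and is double-bonded to the methylene carbon C5.

What joins these two molecules? The step as drawn is `C[N+:1](=[CH2:9])[N-:8]C(=O)C(F)(F)F.CS(=O)(=O)[C:2](C)=[CH2:5]>>CS(=O)(=O)[C@:2]1(C)[N:8](C(=O)C(F)(F)F)[N:1](C)[CH2:9][CH2:5]1`. The step drawn here, read from left to right, is a 1,3-dipolar cycloaddition of an azomethine imine to an alkene.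

Which bonds are new, and which are gone? Two bonds form. C9-C5 forms between the two methylene carbons, one from each molecule. N8-C2 forms between the nitrogen that bears the trifluoroacetyl group and the carbon that bears the methylsulfonyl group. The two drawn double bonds are gone: C9-N1 drops to a single bond, and C5-C2 drops to a single bond.

What does the product look like? One molecule of each reactant combines, and `CS(=O)(=O)[C@:2]1(C)[N:8](C(=O)C(F)(F)F)[N:1](C)[CH2:9][CH2:5]1` holds every atom of both. Its ring has five members, two of them nitrogens. Neither nitrogen carries a formal charge in the product. C2 now bears four different groups, namely N8, C5, the methyl group and the methylsulfonyl group, and the product is drawn with one configuration at that carbon.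

One set of geometries, optimised at B3LYP-D3(BJ)/def2-SVP, serves both levels; a reaction energy is the difference between the separate, relaxed molecules of the two sides; the comparison is of electronic energies in the gas phase.

For this step the calculation gives a reaction energy of -50.8 kcal/mol at B3LYP-D3(BJ)/def2-SVP and of -47.9 kcal/mol at ωB97M-V/def2-TZVP; that is a shift of +2.9 kcal/mol.

Over 238 counted steps of this class, the median shift is -1.9 kcal/mol and eight of ten fall between -2.9 kcal/mol and -0.7 kcal/mol; this step is among those counted and lies over that span.

Given a further step of the class, the estimate of the reaction energy at ωB97M-V/def2-TZVP is the value at B3LYP-D3(BJ)/def2-SVP less 1.9 kcal/mol, usually to within 1.2 kcal/mol, as far as that span reaches from the median; the margin is on the shift between the two levels alone, not on how accurate either level is.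

This step by the rule: -50.8 kcal/mol less 1.9 kcal/mol comes to -52.7 kcal/mol; the calculation at ωB97M-V/def2-TZVP has -47.9 kcal/mol; the difference, 4.8 kcal/mol, is outside the margin.

How often such an estimate holds was counted on some computed cases of the class; for further cases it may hold less often.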